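`FC(F)(F)c1cccc([C@H:7]2[CH:2]=[CH:9][CH:4]=[CH:5]2)c1>>FC(F)(F)c1cccc([C:7]2=[CH:2][CH:9]=[CH:4][CH2:5]2)c1`

Of the three places along the path, is the hydrogen on the saturated ring carbon of the cyclopentadiene most positive at the transition state?

The starting material `FC(F)(F)c1cccc([C@H:7]2[CH:2]=[CH:9][CH:4]=[CH:5]2)c1` is a benzene ring with a trifluoromethyl group and, meta to it, a cyclopentadienyl ring joined through its only saturated carbon. In the product `FC(F)(F)c1cccc([C:7]2=[CH:2][CH:9]=[CH:4][CH2:5]2)c1` that ring carbon is part of the diene and its neighbour is a methylene. H7-C7 breaks and H7-C5 forms.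

Reactant end of the path, transition state, product end: in that order, the named atoms' IAO charges, at B3LYP-D3(BJ)/def2-SVP, in e: H7 0.15, 0.26, 0.16; C7 -0.11, -0.06, 0.00; C2 -0.15, -0.20, -0.15; C9 -0.15, -0.15, -0.15; C4 -0.15, -0.19, -0.14; C5 -0.15, -0.19, -0.25.

H7 is the hydrogen that starts on the aryl-bearing ring carbon C7 and is drawn in the product on the adjacent ring carbon C5; in the calculation, H7 is more positive at the transition state than at either end of the path: by 0.11 e than at the reactant end, by 0.10 e than at the product end.

Taken together, the named atoms bear more charge, whatever its sign, at the transition state than at either end of the path.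

The Wiberg bond orders (IAO basis, at B3LYP-D3(BJ)/def2-SVP) of the bonds that change, again at the reactant end of the path, the transition state and the product end: H7-C5 0.01, 0.40, 0.92; H7-C7 0.90, 0.46, 0.00; C7-C2 1.01, 1.29, 1.69; C9-C4 1.12, 1.41, 1.79; C2-C9 1.82, 1.50, 1.15; C4-C5 1.82, 1.41, 1.04.

H7-C7 and H7-C5 both involve the same hydrogen, and C7 and C5 are direct neighbours in the five-membered ring as drawn. For this pair of bonds, at the transition state the bonds that form or break have gone through about the same share of their change in bond order: 44% to 49%.

The two double bonds of the diene are drawn one position further round the ring in the product, with the aryl group now on a double-bonded carbon. For the passage of H7 from C7 to C5 the calculation gives a barrier of 24.4 kcal/mol in electronic energy above the reactant at its lowest located minimum at ωB97M-V/def2-TZVP//B3LYP-D3(BJ)/def2-SVP in the gas phase.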